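A: Start with what is drawn. The reactant `O=[CH:4][C@:9]1([CH2:5][OH:6])CN1` is an aziridine, a ring of three atoms. Its ring carbon C9 carries two groups: a formyl group whose carbon is C4, and a hydroxymethyl group made of the methylene carbon C5 and the hydroxyl oxygen O6.

B: And the products?

A: They are `C1N[C:9]1=[CH2:5]` and `O=[CH:4][OH:6]`. The oxygen changes partners. O6-C4 forms, C9-C4 breaks and O6-C5 breaks. C5-C9, single in the reactant, rises to a double bond outside the small ring.

B: So C4, C9, C5 and O6 are the reacting atoms, and at the transition state they form a ring of four atoms. What would one guess from that alone?

A: The forecaster reasoned that a four-centre rearrangement offers poor orbital overlap, so it expected a high barrier. It thought the exocyclic alkene on the small ring to be a costly product, and it expected a late transition state for that reason.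

B: And the sequence?

A: The forecaster pictured O6 attacking the carbonyl carbon while the bond from C9 to the formyl carbon would loosen. It expected the electron density on C9 to push the oxygen off C5 only afterwards. The forecaster concluded that C9-C4 would change before O6-C5, and that the path would run in two stages.

B: Then let us walk the path. Conventions before anything else.

A: For the energies, energies are given in electronic energy at B3LYP-D3(BJ)/def2-SVP in the gas phase, unless something else is named, and a barrier is counted from the minimum at the reactant end of the path. For the bonds, charges are IAO charges and bond orders are Wiberg bond orders in the IAO basis.

B: Take a point on the way up. Where does the oxygen stand between its two carbons?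

A: 24% into the stretch of the path in which the bonds change, the electronic energy at B3LYP-D3(BJ)/def2-SVP in the gas phase stands at 32.1 kcal/mol above the minimum at the reactant end of the path; O6-C4 is 1.91 Å long (bond order 0.24), C9-C4 is 1.54 Å long (0.91), O6-C5 is 1.58 Å long (0.89).

B: Now go on to the top of the profile and look at the same three bonds.

A: 64% into that stretch the energy stands at 69.1 kcal/mol; O6-C4 is 1.54 Å long (bond order 0.72), C9-C4 is 1.73 Å long (0.61), O6-C5 is 2.08 Å long (0.31).

B: Is that point the saddle?

A: Yes, the transition state comes at 64% of the stretch of the path in which the bonds change. Regarding its position, the blind forecast that the transition state would be late does not hold: judged by how far the bond changes have come, the transition state is central.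

B: How high is the climb, stated as a barrier?

A: The path itself yields a barrier in electronic energy above the minimum at the reactant end of the path at B3LYP-D3(BJ)/def2-SVP in the gas phase that comes to 69.1 kcal/mol. A single-point energy on the same geometries gives a barrier in electronic energy above the minimum at the reactant end of the path at ωB97M-V/def2-TZVP//B3LYP-D3(BJ)/def2-SVP in the gas phase that comes to 73.4 kcal/mol.

B: And against the number put forward beforehand?

A: The blind forecast of 58.0 kcal/mol for the barrier in electronic energy above the minimum at the reactant end of the path at B3LYP-D3(BJ)/def2-SVP in the gas phase lies 11.1 kcal/mol under the calculated value.

B: Which of the bonds to the formyl carbon moves when?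

A: In the calculation, along the path O6-C4 changes before C9-C4. The midpoints say where: O6-C4 reaches half of its change at 52% of the stretch of the path in which the bonds change, and C9-C4 reaches half of its change at 69% of that stretch.

B: What of the oxygen's two bonds?

A: Here along the path O6-C4 and O6-C5 change together.

B: That leaves the two breaking bonds.

A: On their sequence, the blind forecast that C9-C4 would change before O6-C5 along the path has the numbers leaning against it: they put O6-C5 ahead, though not by enough on every measure for a firm call.

B: And the shape of the whole path?

A: As to that, the forecast that the path would run in two stages does not hold: the path has a single stage.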